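The forecaster thought at once of a ring of five reacting atoms. Let us draw what it was looking at. The reactant is `C[N:2]([CH2:7][CH:9]1C[CH2:8]1)[N:6]=O`: N2 carries a methyl group, the nitroso nitrogen N6 and the methylene C7, and C7 hangs on C9 of a three-membered ring that also holds C8. The product is `C/[N:2]=[N+:6](\[O-])[CH2:8]C[CH:9]=[CH2:7]`, an open chain. Setting the two drawings side by side, C7-N2 breaks, C9-C8 breaks, C8-N6 forms, C9-C7 and N2-N6 rise to double bonds, and the bond from N6 to oxygen drops to a single bond. The atoms N6, N2, C7, C9 and C8 make up the five-membered ring of the transition state.

Now the reasoning behind the guesses. The forecaster pictured the ring bond of the cyclopropane in the role that an alkene would play in a shift of this kind. It reasoned that positive charge would build at C7 when the bond to N2 stretches, and that the three-membered ring next door would support that charge. The forecaster argued that this same interaction should weaken the ring bond to C8. From this it expected the bond between C7 and N2 to be stretched strongly at the saddle point, and it expected the ring bond to be stretched too, but to a smaller degree. On the energy, the forecaster thought that opening the small ring and making the new nitrogen-nitrogen unit should favour the product. It reasoned that so many bonds reorganising with no outside partner would keep the barrier from being small. On the position of the transition state the forecaster concluded that it would be central.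

We turn to the calculation, geometry to begin with. The saddle point shows C9-C8 at 1.99 Å and C7-N2 at 2.19 Å and C8-N6 at 2.40 Å at the transition state. For the two bonds to nitrogen, C8-N6 at the transition state, 2.40 Å, is longer than C7-N2, 2.19 Å.

Lengths of unlike bonds are awkward to set against each other, and bond orders help us there. A word on definitions: bond orders are Wiberg bond orders in the IAO basis and charges are IAO charges, at B3LYP-D3(BJ)/def2-SVP on the data set's geometries. The calculation gives C9-C8 with a bond order of 0.45 at the transition state, C7-N2 with a bond order of 0.29 and C8-N6 with a bond order of 0.22. The bond that turns into the alkene appears as C9-C7 with a bond order of 1.52. On how far each has come: C7-N2 stands at 71% of its change in bond order, and C9-C8 stands at 54% of its change in bond order. For the new bond, C8-N6 stands at 24% of its change in bond order. Over the whole set, on average the three forming and breaking bonds stand at 50% of their change in bond order.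

What do the charges say about C7? The calculation gives C7 with a charge of -0.20 e and N2 with a charge of -0.17 e. At the other side of the five-membered ring we find C8 with a charge of -0.17 e and N6 with a charge of 0.18 e.

Now the question of height. Our convention on the board: energies are given in electronic energy at B3LYP-D3/TZVP in the gas phase, unless something else is named, and a barrier is counted from the reactant as the data set optimised it on its own. Bond orders and charges are ours, at B3LYP-D3(BJ)/def2-SVP on the geometries of the RGD1 data set; the energies are that set's own, at B3LYP-D3/TZVP; the set assigned the saddle point to this reaction with a trained classifier, and it reports no path followed from it at a DFT level. The data set lists this step in the opposite direction: the side told here as the reactant is the one that it lists as the product, and the barrier told here is counted from the data set's own energies of the saddle point and of that side. The calculation gives a 66.4 kcal/mol barrier in electronic energy at B3LYP-D3/TZVP in the gas phase (above the reactant as the data set optimised it on its own). Between the two sides it gives a reaction energy of -2.5 kcal/mol in electronic energy at B3LYP-D3/TZVP in the gas phase (between the molecules of the two sides, each as the data set optimised it on its own). For the way back we then have a 68.9 kcal/mol reverse barrier in electronic energy at B3LYP-D3/TZVP in the gas phase (above the product as the data set optimised it on its own).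

That leaves the verdicts, item by item. On the carbon-nitrogen bond that breaks: the blind forecast of 2.15 Å for C7-N2 at the transition state is 0.04 Å shorter than the calculated value and counts as a hit. On the ring bond: the forecast of 1.85 Å for C9-C8 is 0.14 Å shorter than the calculated value and counts as a hit. On the position of the saddle point: the blind forecast that the transition state would be central holds: the saddle point is central. On the height: the blind forecast of 36.0 kcal/mol for the barrier in electronic energy at B3LYP-D3/TZVP in the gas phase (above the reactant as the data set optimised it on its own) lies 30.4 kcal/mol under the calculated value.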